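When the hydrogen leaves oxygen for carbon, what is the sulfur doing in the meantime? Here is the reaction as drawn: `C[C:5]#[CH:4].Clc1ccccc1[S:9][OH:8]>>C[C:5](=[CH2:4])[S@:9](c1ccccc1Cl)=[O:8]`. As drawn, from left to right, this step is a syn addition of a sulfenic acid to an alkyne over five centres, giving the vinyl sulfoxide. Partner A is `[CH:4]#[C:5]C`, which bears C4 and C5, and partner B is `[OH:8][S:9]c1ccccc1Cl`, which bears H8, O8 and S9.

Start with the drawing. In partner A, C5 carries the methyl group and C4 carries a hydrogen of its own. In partner B, S9 is bonded to the benzene ring and to O8, and O8 holds H8. The ring also has a chlorine on the carbon next to the one bearing S9. Now compare the two sides. Two bonds form, C4-H8 and C5-S9, and one breaks, O8-H8. C4-C5 is drawn triple on the left and double on the right, and O8-S9 goes from single to double. So the hydrogen ends on the carbon that had a hydrogen already, and sulfur ends on the carbon with the methyl group.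

What do you need to ask? How long are these bonds at the transition state, what has each one done by then, and how high is the pass?

Begin with the geometry. The optimised transition state has C4-H8 at 1.38 Å and C5-S9 at 2.46 Å and O8-H8 at 1.21 Å at the transition state. Set those beside the ends of the path: O8-H8 at 0.98 Å at the reactant end of the path, C4-H8 at 1.09 Å at the product end of the path and C5-S9 at 1.85 Å.

Bond orders take you further, and charges are IAO charges and bond orders are Wiberg bond orders in the IAO basis, at B3LYP-D3(BJ)/def2-SVP. O8-H8 has made 45% of its change in bond order at the transition state, and C4-H8 has made 43% of its change in bond order. Do the two bonds to the hydrogen keep pace? At the transition state, O8-H8 and C4-H8 are about equally far along, and along the path O8-H8 and C4-H8 change together. And the bond to sulfur? C5-S9 has made 38% of its change in bond order at the transition state. Overall, the transition state is central, and along the path the bonds change in one stage.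

What happens to the charge on sulfur? For S9 you find a charge of 0.42 e on S9 at the reactant end of the path and a charge of 0.63 e on S9 at the transition state. The hydrogen in transit has a charge of 0.34 e on H8 at the reactant end of the path and a charge of 0.25 e on H8 at the transition state.

Which motion carries the system over the saddle point? It has a single imaginary frequency of 1170i cm-1. Here O8-H8 makes up 51% of the stretching of the three forming and breaking bonds in the imaginary mode, and C4-H8 makes up 49% of the stretching of the three forming and breaking bonds in the imaginary mode. As for the sulfur, C5-S9 makes up 0% of the stretching of the three forming and breaking bonds in the imaginary mode.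

How high is the pass, then? Unless the sentence names something else, read every energy as electronic energy at ωB97M-V/def2-TZVP on geometries from B3LYP-D3(BJ)/def2-SVP in the gas phase and every barrier as measured from the separated molecules. The calculation gives a 13.3 kcal/mol barrier at ωB97M-V/def2-TZVP//B3LYP-D3(BJ)/def2-SVP in the gas phase, in electronic energy, above the separated molecules.

What does it cost to bend each partner into shape? The electronic distortion energy of partner B at B3LYP-D3(BJ)/def2-SVP in the gas phase, 25.0 kcal/mol, is larger than that of partner A, 17.7 kcal/mol. The 17.7 kcal/mol of electronic energy to distort partner A, the 25.0 kcal/mol of electronic energy to distort partner B and the electronic interaction energy of -36.2 kcal/mol between them add up to the barrier of 6.5 kcal/mol in electronic energy above the separated molecules at B3LYP-D3(BJ)/def2-SVP in the gas phase.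

And where does the step end? It closes with a -28.1 kcal/mol reaction energy at ωB97M-V/def2-TZVP//B3LYP-D3(BJ)/def2-SVP in the gas phase, in electronic energy, between the separate, relaxed molecules of the two sides.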